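`c1ccc(O[C@H:2]2[CH:3]=[CH:4][O:5]2)cc1`

How long is O5-C2 at the moment this ring gives way? I start from the drawing: `c1ccc(O[C@H:2]2[CH:3]=[CH:4][O:5]2)cc1>>c1ccc(O/[CH:2]=[CH:3]/[CH:4]=[O:5])cc1`. The ring has four atoms: C2, C3, C4 and O5. C2 holds O5 and also carries the phenoxy group, so that group sits right on a reacting atom. C3 and C4 share the ring's double bond. On the right, the ring is gone and an open chain stands in its place. I go through the changes one by one. O5-C2 breaks. No new bond forms. O5-C4 rises to a double bond. C3-C2 rises to a double bond. C4-C3 drops to a single bond. The step drawn here, read from left to right, is a four-electron ring opening of a 2H-oxete.

Four bonds change, and I now need to know how they are spread along the path. Does it stop at an intermediate on the way? The path has a single stage.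

So there is one saddle point to look at. How long is the breaking bond there? I compare O5-C2 at 1.50 Å at the reactant end of the path with O5-C2 at 1.98 Å at the transition state. That answers my opening question. Next I want to know how much of that bond survives. The charges are IAO charges and the bond orders are of Wiberg's kind, in the IAO basis, at B3LYP-D3(BJ)/def2-SVP. The calculation finds a bond order of 0.45 for O5-C2 at the transition state. In terms of progress, O5-C2 stands at 52% of its change in bond order. What about the other three bonds? I read a bond order of 1.34 for O5-C4, a bond order of 1.15 for C3-C2 and a bond order of 1.55 for C4-C3. Where does that put the saddle point between the two ends? This is a central transition state.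

Which end of the breaking bond takes up charge? At O5, I set -0.40 e on O5 at the reactant end of the path beside -0.47 e on O5 at the transition state. At C2, I set 0.29 e on C2 at the reactant end of the path beside 0.26 e on C2 at the transition state.

Now for the cost. Unless something else is named, an energy here is a free energy (harmonic, 1 atm) at ωB97M-V/def2-TZVP on geometries from B3LYP-D3(BJ)/def2-SVP in the gas phase, and a barrier is counted from the minimum at the reactant end of the path. How high is the climb? The calculation gives a 13.2 kcal/mol barrier in free energy (harmonic, 1 atm) above the minimum at the reactant end of the path at ωB97M-V/def2-TZVP//B3LYP-D3(BJ)/def2-SVP in the gas phase. Where does the step end? Its two ends are separated by a -26.1 kcal/mol reaction energy in free energy (harmonic, 1 atm) between the minima at the two ends of the path at ωB97M-V/def2-TZVP//B3LYP-D3(BJ)/def2-SVP in the gas phase.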